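On seeing `COC[N:9]=[N+:2]=[N-:8].C[C:7](C1CCC1)=[CH2:4]>>COC[N:9]1[N:2]=[N:8][C@:7](C)(C2CCC2)[CH2:4]1`, the forecaster thought that the alkene carried no electron-withdrawing group to speed the step. As drawn, from left to right, this step is a 1,3-dipolar cycloaddition of an azide to an alkene. Partner A is `COC[N:9]=[N+:2]=[N-:8]`, which bears N2, N8 and N9, and partner B is `[CH2:4]=[C:7](C)C1CCC1`, which bears C4 and C7.

Read off the drawing, N9 carries the methoxymethyl group, C7 carries a methyl group and a cyclobutyl ring, and C4 is the methylene end of the alkene. N8 is the terminal nitrogen of the azide and N2 is the central one. Two bonds form here, N9-C4 and N8-C7, and a ring of five atoms closes. C4-C7 and N9-N2 each drop to a single bond in the product. What must we ask next? How long are the forming bonds at the transition state, how high is the barrier, and where on the path does the transition state lie?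

The forecaster reasoned that the methyl and cyclobutyl groups would hinder N8 on its way to C7. It expected the polarization of the alkene to favour N9-C4 at the methylene end. It expected N9-C4 to be the shorter forming bond and N8-C7 the longer one. The forecaster reasoned that azides were poor partners for unactivated alkenes and that the step would be slow. It guessed one figure for the barrier above the complex of the two partners. The forecaster pictured both forming bonds still long at the transition state and the azide still nearly linear. The forecaster concluded that the transition state would be early.

Now to the calculation. The level is M06-2X/def2-TZVP//B3LYP-D3(BJ)/def2-SVP in the gas phase, the energies are given in electronic energy and a barrier is counted from the complex of the two partners, unless something else is named. What sort of path is there? The path has a single stage, and its saddle point has a single imaginary frequency of 389i cm-1. How is that motion shared out? N9-C4 makes up 47% of the stretching of the two forming bonds in the imaginary mode, and N8-C7 makes up 53% of the stretching of the two forming bonds in the imaginary mode.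

Which frontier orbitals lie closest in energy? For the two partners the calculation places the HOMO of partner B at -6.6 eV at B3LYP-D3(BJ)/def2-SVP and the LUMO of partner A at -0.8 eV at B3LYP-D3(BJ)/def2-SVP. The gap from the HOMO of partner A to the LUMO of partner B at B3LYP-D3(BJ)/def2-SVP, 7.8 eV, is larger than the gap from the HOMO of partner B to the LUMO of partner A at B3LYP-D3(BJ)/def2-SVP, 5.8 eV.

Does the path end beneath its start? The step comes with a reaction energy that comes to -26.7 kcal/mol between the minima at the two ends of the path, in electronic energy at M06-2X/def2-TZVP//B3LYP-D3(BJ)/def2-SVP in the gas phase. What does reaching the transition state cost each partner? The electronic distortion energy of partner A at B3LYP-D3(BJ)/def2-SVP in the gas phase, 22.9 kcal/mol, is larger than that of partner B, 7.5 kcal/mol. And what comes back from the contact between the distorted partners? The 22.9 kcal/mol of electronic energy to distort partner A, the 7.5 kcal/mol of electronic energy to distort partner B and the electronic interaction energy of -16.4 kcal/mol between them add up to the barrier of 14.0 kcal/mol in electronic energy above the separated molecules at B3LYP-D3(BJ)/def2-SVP in the gas phase. The step has a 27.4 kcal/mol barrier above the complex of the two partners, in electronic energy at M06-2X/def2-TZVP//B3LYP-D3(BJ)/def2-SVP in the gas phase. The blind forecast of 24.0 kcal/mol for the barrier in electronic energy above the complex of the two partners at M06-2X/def2-TZVP//B3LYP-D3(BJ)/def2-SVP in the gas phase was 3.4 kcal/mol too low.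

Back to the geometry, where the first question lay. How long is the bond at the methylene end? The optimised structure has N9-C4 at 2.17 Å at the transition state. The forecast of 2.10 Å for N9-C4 was 0.07 Å too short, which counts as a hit. And the bond at C7? The saddle point has N8-C7 at 2.22 Å. The forecast of 2.35 Å for N8-C7 was 0.13 Å too long, which counts as a hit. Side by side, N8-C7 at the transition state, 2.22 Å, is longer than N9-C4, 2.17 Å. The finished ring has N9-C4 at 1.46 Å at the product end of the path and N8-C7 at 1.50 Å.

Lengths are one measure, and bond orders come next. The bond orders are of Wiberg's kind, in the IAO basis and the charges are IAO charges, at B3LYP-D3(BJ)/def2-SVP. The bond order of N9-C4 at the transition state, 0.31, and that of N8-C7, 0.30, are about the same. Within the partners the transition state has an N9-N2 bond order of 1.41 at the transition state, an N2-N8 bond order of 2.11 and a C4-C7 bond order of 1.55. Charge has moved as well: partner B has given up 0.06 e of charge at the transition state, and partner A has taken up 0.06 e of charge at the transition state. The forming pair comes with a synchronicity of 0.99 at the transition state. How far along their change do these bonds stand? The two forming bonds have made 32% of their change in bond order on average at the transition state. The blind forecast that the transition state would be early holds: the transition state is early.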